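`[H]/N=[C:8](/[C:5](N(C)C)=[O:6])[CH2:9][CH3:2]`

A ring of six atoms, H2, C2, C9, C8, C5 and O6, carries every bond change at the saddle point of this step: `[H]/N=[C:8](/[C:5](N(C)C)=[O:6])[CH2:9][CH3:2]>>[CH2:2]=[CH2:9].CN(C)[C:5]([OH:6])=[C:8]=N`. On the left of the arrow, C8 bears the imine nitrogen, the ethyl chain of C9 and C2, and the amide carbon C5, which in turn holds O6 as its carbonyl oxygen and the dimethylamino group. On the right stand two molecules: the two-carbon alkene made of C2 and C9, and a species in which C8 is doubly bonded to both C5 and the nitrogen, with the former H2 now on O6. One bond forms and two break: O6-H2 forms, while C2-H2 and C9-C8 break. C9-C2 rises to a double bond, C5-C8 rises to a double bond, and C5-O6 drops to a single bond.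

The saddle point and the minima on both sides were optimised at B3LYP-D3(BJ)/def2-SVP in the gas phase, and every other level named below is a single point on those geometries. How high does the saddle point stand above the reactant end of the path? How far does that figure differ from one level to another, and what of the energy between the two ends?

Unless something else is named, an energy here is an electronic energy at B3LYP-D3(BJ)/def2-SVP in the gas phase, and a barrier is counted from the minimum at the reactant end of the path. The shifts come before the barriers themselves. Start inside the geometry's own level: at B3LYP-D3(BJ)/def2-SVP, in electronic energy, the D3(BJ) dispersion term moves the barrier, counted from the minimum at the reactant end of the path, by 0.9 kcal/mol, which counts as about the same. Two more single points remain. For the first, in electronic energy in the gas phase, the change from B3LYP-D3(BJ)/def2-SVP to M06-2X/def2-TZVP//B3LYP-D3(BJ)/def2-SVP raises the barrier, counted from the minimum at the reactant end of the path, by 3.1 kcal/mol. For the second, in electronic energy in the gas phase, the change from B3LYP-D3(BJ)/def2-SVP to ωB97M-V/def2-TZVP//B3LYP-D3(BJ)/def2-SVP raises the barrier, counted from the minimum at the reactant end of the path, by 5.6 kcal/mol. With those shifts in view, on the geometries optimised at B3LYP-D3(BJ)/def2-SVP, the saddle point's and those of the minima on both sides, the barrier in electronic energy above the minimum at the reactant end of the path in the gas phase comes to 77.6 kcal/mol at B3LYP-D3(BJ)/def2-SVP, 78.5 kcal/mol at B3LYP/def2-SVP, 80.7 kcal/mol at M06-2X/def2-TZVP and 83.3 kcal/mol at ωB97M-V/def2-TZVP.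

Now the energy between the two ends of the path. The step carries a 69.8 kcal/mol reaction energy in electronic energy between the minima at the two ends of the path at B3LYP-D3(BJ)/def2-SVP in the gas phase. Beside it stands a 68.1 kcal/mol reaction energy in electronic energy between the minima at the two ends of the path at B3LYP/def2-SVP//B3LYP-D3(BJ)/def2-SVP in the gas phase. Then comes a 66.0 kcal/mol reaction energy in electronic energy between the minima at the two ends of the path at M06-2X/def2-TZVP//B3LYP-D3(BJ)/def2-SVP in the gas phase. The series closes with a 68.0 kcal/mol reaction energy in electronic energy between the minima at the two ends of the path at ωB97M-V/def2-TZVP//B3LYP-D3(BJ)/def2-SVP in the gas phase.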